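`C[C:1]1=[C:6](Cc2ccccc2)[CH2:8]C[CH2:3]1`

The methyl group sits on C1 and the benzyl group on C6, and these two carbons share the ring double bond. C8 stands next to C6 and C3 stands next to C1. Both are ring methylene carbons with no substituent of their own, and each gives up one hydrogen: H8 from C8, H3 from C3. One further ring methylene links C8 and C3, and the drawing leaves it alone. The phenyl ring stays away from the action, with the benzyl methylene between it and C6.

The step as drawn is `C[C:1]1=[C:6](Cc2ccccc2)[CH2:8]C[CH2:3]1>>C[C:1]1=[CH:3]C[CH:8]=[C:6]1Cc1ccccc1.[H][H]`.

As drawn, from left to right, this step is a loss of dihydrogen from a five-membered ring (a 1,4-elimination across the ring).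

One molecule goes in and two come out, with no reagent added. H8-H3 forms, while C8-H8 and C3-H3 break. Inside the ring, C8-C6 rises to a double bond, C1-C3 rises to a double bond, and C6-C1 drops to a single bond. The product ring therefore carries two double bonds, and the other product is dihydrogen.

When someone quotes me a barrier, I want to know what stands behind the figure. How high is the saddle point on this path? From which structure is the height counted? How far does the figure move with the method, and how far with the surrounding medium? And where does the step end up?

Unless the sentence names something else, read every energy as electronic energy at ωB97M-V/def2-TZVP on geometries from B3LYP-D3(BJ)/def2-SVP in the gas phase and every barrier as measured from the reactant at its lowest located minimum.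

On that footing, the calculation finds a barrier that comes to 64.7 kcal/mol in electronic energy above the reactant at its lowest located minimum at ωB97M-V/def2-TZVP//B3LYP-D3(BJ)/def2-SVP in the gas phase.

Now the starting point. The reactant is one molecule, so there are no separated partners to count from. The path has an end of its own, though, and the minimum there is a starting point too. The same saddle point then carries a barrier that comes to 64.6 kcal/mol in electronic energy above the minimum at the reactant end of the path at ωB97M-V/def2-TZVP//B3LYP-D3(BJ)/def2-SVP in the gas phase.

Next I change the method and touch nothing else. Keeping the structures of the saddle point and of the minima on both sides as B3LYP-D3(BJ)/def2-SVP gave them, the barrier in electronic energy above the reactant at its lowest located minimum in the gas phase is 60.9 kcal/mol at B3LYP-D3(BJ)/def2-SVP, 61.5 kcal/mol at PBE0-D3(BJ)/def2-SVP, 66.5 kcal/mol at ωB97X-D/6-311+G(d,p), 66.4 kcal/mol at ωB97X-D/def2-TZVP and 64.7 kcal/mol at ωB97M-V/def2-TZVP.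

Each of these can be held against the method that produced the geometries. Going from B3LYP-D3(BJ)/def2-SVP to PBE0-D3(BJ)/def2-SVP//B3LYP-D3(BJ)/def2-SVP, in electronic energy in the gas phase, moves the barrier, counted from the reactant at its lowest located minimum, by 0.6 kcal/mol: the two values count as about the same. Next, going from B3LYP-D3(BJ)/def2-SVP to ωB97X-D/6-311+G(d,p)//B3LYP-D3(BJ)/def2-SVP, in electronic energy in the gas phase, raises the barrier, counted from the reactant at its lowest located minimum, by 5.6 kcal/mol. The third comparison is this one: going from B3LYP-D3(BJ)/def2-SVP to ωB97X-D/def2-TZVP//B3LYP-D3(BJ)/def2-SVP, in electronic energy in the gas phase, raises the barrier, counted from the reactant at its lowest located minimum, by 5.5 kcal/mol.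

Last comes the surrounding medium, with two solvents tried. The barrier, counted from the reactant at its lowest located minimum, moves by 0.5 kcal/mol on the way from the gas phase into a conductor-like polarizable continuum model of acetonitrile, at B3LYP-D3(BJ)/def2-SVP, in electronic energy: the two values count as about the same. In the other model of that solvent, the barrier, counted from the reactant at its lowest located minimum, moves by 0.2 kcal/mol on the way from the gas phase into the SMD (solvation model based on density) continuum model of acetonitrile, at B3LYP-D3(BJ)/def2-SVP, in electronic energy: the two values count as about the same. Turning to the second solvent, the barrier, counted from the reactant at its lowest located minimum, moves by 0.3 kcal/mol on the way from the gas phase into a conductor-like polarizable continuum model of toluene, at B3LYP-D3(BJ)/def2-SVP, in electronic energy: the two values count as about the same. In its other model, the barrier, counted from the reactant at its lowest located minimum, moves by 0.2 kcal/mol on the way from the gas phase into the SMD (solvation model based on density) continuum model of toluene, at B3LYP-D3(BJ)/def2-SVP, in electronic energy: the two values count as about the same.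

That leaves the far end of the path, with the diene and dihydrogen as products.

The step has a reaction energy that comes to 30.6 kcal/mol in electronic energy between the minima at the two ends of the path at B3LYP-D3(BJ)/def2-SVP in the gas phase.

The path ends with a reaction energy that comes to 30.7 kcal/mol in electronic energy between the minima at the two ends of the path at ωB97M-V/def2-TZVP//B3LYP-D3(BJ)/def2-SVP in the gas phase.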